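Question: what does the step `Cl[C:5]#[N+:8][O-:1].C/[CH:2]=[N:3]/C>>C[C@@H:2]1[O:1][N:8]=[C:5](Cl)[N:3]1C` do to its bonds, through what transition state does it pass, and what does it cost?

Two bonds have to form, C5-N3 and O1-C2. No atom pair loses its bond altogether, yet N3-C2 drops to a single bond and C5-N8 drops to a double bond. O1-N8 is drawn single on both sides. Chlorine sits on C5, a methyl group and a hydrogen sit on C2, and a second methyl group sits on N3. O1 carries the formal negative charge of the starting molecule and N8 the formal positive one. The new ring has five atoms, running C2, O1, N8, C5, N3.

As drawn, from left to right, this step is a 1,3-dipolar cycloaddition of a nitrile oxide to an imine. Partner A is `[O-:1][N+:8]#[C:5]Cl`, which bears O1, C5 and N8, and partner B is `C/[CH:2]=[N:3]/C`, which bears C2 and N3. Throughout, by bond order is meant the Wiberg bond order in the IAO basis, at B3LYP-D3(BJ)/def2-SVP.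

Three questions remain open. Do the two new bonds arise through an intermediate or through one saddle point? Which of them changes sooner? How far has each come at the transition state?

The path runs in two stages through a single transition state, with no minimum between them. Along the path C5-N3 changes before O1-C2. At the saddle point the reacting atoms form a ring of five atoms. The optimised structure has lengths of 2.06 Å for C5-N3 and 2.61 Å for O1-C2 at the transition state. The finished ring has C5-N3 measuring 1.38 Å at the product end of the path and O1-C2 measuring 1.43 Å.

Now the bond orders of the new bonds. The bond order of C5-N3 at the transition state, 0.29, is larger than that of O1-C2, 0.12. Against the whole path, C5-N3 has made 26% of its change in bond order at the transition state, and O1-C2 has made 12% of its change in bond order. The two forming bonds have made 19% of their change in bond order on average, and the transition state is early. The bonds of the starting framework show a C5-N8 bond order of 2.06 at the transition state, an N3-C2 bond order of 1.76 and an O1-N8 bond order of 1.37.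

How high is the barrier? Energies are given in electronic energy at ωB97M-V/def2-TZVP//B3LYP-D3(BJ)/def2-SVP in the gas phase, unless something else is named, and a barrier is counted from the separated molecules. The calculation gives a barrier in electronic energy above the separated molecules at ωB97M-V/def2-TZVP//B3LYP-D3(BJ)/def2-SVP in the gas phase that comes to 7.2 kcal/mol.

What does bending each partner into shape cost, and what does their contact give back? The electronic distortion energy of partner A at B3LYP-D3(BJ)/def2-SVP in the gas phase, 13.6 kcal/mol, is larger than that of partner B, 1.3 kcal/mol. The 13.6 kcal/mol of electronic energy to distort partner A, the 1.3 kcal/mol of electronic energy to distort partner B and the electronic interaction energy of -12.0 kcal/mol between them add up to the barrier of 2.9 kcal/mol in electronic energy above the separated molecules at B3LYP-D3(BJ)/def2-SVP in the gas phase.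

Which pair of frontier orbitals lies closer? The gap from the HOMO of partner A to the LUMO of partner B at B3LYP-D3(BJ)/def2-SVP, 7.3 eV, is larger than the gap from the HOMO of partner B to the LUMO of partner A at B3LYP-D3(BJ)/def2-SVP, 6.3 eV.

Where does the step end? It ends at the product `C[C@@H]1ON=C(Cl)N1C`, with a -56.3 kcal/mol reaction energy in electronic energy between the separate, relaxed molecules of the two sides at ωB97M-V/def2-TZVP//B3LYP-D3(BJ)/def2-SVP in the gas phase.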